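`CS/[CH:4]=[CH:7]/[CH:8]=[CH2:3].C/[CH:1]=[CH:5]/C=O`

If I replace the methylthio group on C4 of the diene with a nitro group, what changes in its ring closure with the aldehyde?

Let us begin with the drawings. The methylthio member is `CS/[CH:4]=[CH:7]/[CH:8]=[CH2:3].C/[CH:1]=[CH:5]/C=O>>CS[C@@H:4]1[CH:7]=[CH:8][CH2:3][C@@H:1](C)[C@@H:5]1C=O`, and the nitro member is `O=[N+]([O-])/[CH:4]=[CH:7]/[CH:8]=[CH2:3].C/[CH:1]=[CH:5]/C=O>>C[C@@H:1]1[CH2:3][CH:8]=[CH:7][C@@H:4]([N+](=O)[O-])[C@H:5]1C=O`. The other molecule, `C/[CH:1]=[CH:5]/C=O`, is common to both: C1 carries a methyl group and C5 a formyl group. On the diene, C3 is a bare methylene end, and C4 carries the group that varies. That group therefore sits directly on an atom that gains a bond. Two bonds form, C3-C1 and C4-C5, and the product has a six-membered ring. Inside that ring, C8-C7 rises to a double bond, while C4-C7, C3-C8 and C1-C5 drop to single bonds.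

Nothing else differs between the two reactions, which leaves us with three questions. How high is each barrier? How far has each new bond come at the transition state? What charge sits on the carbons joined by the bond at the varied site?

Take the barrier now. The setting, unless another is named: electronic energy, ωB97M-V/def2-TZVP//B3LYP-D3(BJ)/def2-SVP, the gas phase, with a barrier measured from the separated molecules. Going from the methylthio member to the nitro member raises the barrier in electronic energy above the separated molecules at ωB97M-V/def2-TZVP//B3LYP-D3(BJ)/def2-SVP in the gas phase by 2.5 kcal/mol, from 15.7 kcal/mol to 18.2 kcal/mol. Beside these two barriers stands a second pair: the barrier in electronic energy above the separated molecules at B3LYP-D3(BJ)/def2-SVP in the gas phase for the methylthio member, 8.2 kcal/mol, is lower than that for the nitro member, 11.1 kcal/mol.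

Next we look inside each transition state. For this, by bond order is meant the Wiberg bond order in the IAO basis, by charge the IAO charge, at B3LYP-D3(BJ)/def2-SVP. The varied group stands on C4. The bond to ask about now is C4-C5. How far has it come? The share of its change in bond order that C4-C5 has made at the transition state of the nitro member, 24%, is larger than that at the transition state of the methylthio member, 17%. Within each member, we can also compare the two new bonds: C3-C1 is further along than C4-C5 at the transition state of the methylthio member, and at the transition state of the nitro member, C3-C1 is further along than C4-C5.

What about the other new bond, at the opposite end of the diene? The two members are about the same in the share of its change in bond order that C3-C1 has made and the charge on C1, all at the transition state. And where do the transition states stand along the path? The transition state is early in both members.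

Where does the step end? The reaction energy in electronic energy between the separate, relaxed molecules of the two sides at ωB97M-V/def2-TZVP//B3LYP-D3(BJ)/def2-SVP in the gas phase for the nitro member, -42.0 kcal/mol, is lower than that for the methylthio member, -40.2 kcal/mol.

Now we return to the carbon that carries the varied group. The charge on C4 at the transition state of the nitro member, -0.09 e, is more positive than that at the transition state of the methylthio member, -0.24 e. Its bonding partner C5 comes next: the charge on C5 at the transition state of the nitro member, -0.17 e, is more positive than that at the transition state of the methylthio member, -0.22 e.

Does the charge on C5 go along with the barrier in this pair?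

In this pair the lower barrier in electronic energy above the separated molecules at ωB97M-V/def2-TZVP//B3LYP-D3(BJ)/def2-SVP in the gas phase goes with the more negative charge on C5 at the transition state.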